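How high is the barrier when this silyl nitrile oxide adds to methylcyclopropene, and which atoms end up bonded to which?

Begin with the groups on the reacting atoms in `C[Si](C)(C)[C:5]#[N+:4][O-:9].C[C:8]1=[CH:6]C1>>C[Si](C)(C)[C:5]1=[N:4][O:9][C@@:8]2(C)C[C@@H:6]12`. On the left stands `C[Si](C)(C)[C:5]#[N+:4][O-:9]`: a trimethylsilyl group sits on C5, a triple bond joins C5 to N4, and N4 carries a formal positive charge and is bonded to O9, which carries a formal negative charge. Beside it stands `C[C:8]1=[CH:6]C1`, a three-membered ring with one double bond, C6-C8. C8 bears the methyl group, C6 bears a hydrogen, and the third ring atom is a methylene carbon joined to both.

Each partner offers two ends. The chain of C5, N4 and O9 ends at C5 and O9, and the double bond ends at C6 and C8. Now read the product, `C[C@:8]12C[C@H:6]1[C:5]([Si](C)(C)C)=[N:4][O:9]2`. C5, with its trimethylsilyl group, is bonded to C6, the carbon with the hydrogen, and O9 is bonded to C8, the carbon with the methyl group. So two bonds form, C5-C6 and O9-C8, and every atom of both partners stands in the one product.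

Count the bonds at each atom as a check. C5 has silicon and N4 on the left, and silicon, N4 and C6 on the right, with a double bond to N4, so it keeps four bonds. O9 has one bond on the left and two on the right, to N4 and C8. C8 holds O9, the methyl group, the methylene carbon and C6, and it bears no hydrogen. C6 holds C5, C8, the methylene carbon and its hydrogen. The formal charges on N4 and O9 are gone from the product, and the three-membered ring is still there, sharing C6-C8 with the new ring.

At the saddle point the reacting atoms C5, N4, O9, C8 and C6 form a ring of five atoms. What does it cost to reach that structure?

Energies are electronic, at B3LYP-D3(BJ)/def2-SVP; the barrier is counted from the complex of the two partners; each number in a solvent rests on single points at the gas-phase geometries and is set against the gas phase; 0.5 kcal/mol or less counts as about the same.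

For this saddle point the calculation finds a barrier of 17.0 kcal/mol in the gas phase.

With the conductor-like model, acetonitrile raises the barrier by 0.1 kcal/mol; toluene leaves it unchanged to the tenth of a kcal/mol: both count as about the same as in the gas phase.

With SMD, acetonitrile lowers the barrier by 0.1 kcal/mol; toluene raises it by 0.1 kcal/mol: both count as about the same as in the gas phase.

For each solvent the two continuum models, the conductor-like one and SMD, give barriers within 0.5 kcal/mol of each other.

The charges are IAO charges.

The labelled atoms are C5, N4 and O9 of the nitrile oxide and C6 and C8 of the ring double bond; at them C5-C6 and O9-C8 form, C5-N4 drops to a double bond and C6-C8 drops to a single bond.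

Signs aside, the labelled atoms bear 0.16 e less charge at the transition state than at the reactant end of the path.

In every 100 steps computed alike whose labelled atoms bear over 0.10 e less charge, signs aside, at the transition state, acetonitrile in the conductor-like model lowers the barrier in 31, raises it in 31 and leaves it about the same in 38: this step belongs to the 38 with about the same barrier; in SMD acetonitrile leaves this step's barrier about the same.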